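What happens to the bonds in this sulfoxide step, and how far does its barrier move from one kind of calculation to another?

Start with the groups on and next to the reacting atoms, as drawn in `C[S@:8](=[O:4])[CH2:1]/[CH:9]=[CH:5]/c1cc(F)cc(F)c1>>C[S:8][O:4][C@H:5](c1cc(F)cc(F)c1)[CH:9]=[CH2:1]`. S8 carries a methyl group, the oxygen O4 and the methylene carbon C1, and it is drawn as a stereocentre. C1 is joined to C9, which bears one hydrogen and is double-bonded to C5. C5 bears one hydrogen and a phenyl ring with two fluorine atoms, both meta to the ring carbon attached to C5. The double bond is drawn trans, with C1 and the aromatic ring on opposite sides.

As drawn, from left to right, this step is a [2,3]-sigmatropic rearrangement of an allylic sulfoxide or selenoxide (the Mislow-Evans type).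

Follow the chain of five atoms from one end to the other: O4, S8, C1, C9, C5. Its two ends, O4 and C5, are the atoms that join, and the new C5-O4 bond forms. At the middle of the chain, C1-S8 breaks. The carbon unit changes its bonding in the same step: C5-C9 drops to a single bond, and C9-C1 rises to a double bond. S8-O4 drops to a single bond as well. At the saddle point, these reacting atoms form a ring of five atoms.

In the product, sulfur bears just two groups, the methyl group and O4, and is joined to the carbon unit through oxygen. C5 now bears O4, and it is the stereocentre as drawn. C1 has become the terminal methylene carbon of a vinyl group on C5.

Barriers from the reactant at its lowest located minimum, in electronic energy, in the gas phase, on geometries optimised at B3LYP-D3(BJ)/def2-SVP.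

This step's barrier reads 24.9 kcal/mol at M06-2X/def2-TZVP and 25.3 kcal/mol at ωB97M-V/def2-TZVP, a move by +0.4 kcal/mol.

Eight of ten of the 63 steps of its class computed alike show a move between -0.3 kcal/mol and +1.0 kcal/mol, with a median of +0.4 kcal/mol: this step lies inside that span.

A small median move, +0.4 kcal/mol: what counts on a next step of this class computed alike is the allowance, 0.7 kcal/mol around the barrier at M06-2X/def2-TZVP with the median added: it held in eight of ten or more of these steps.

On this step itself 24.9 kcal/mol with the median added gives 25.3 kcal/mol, 0.0 kcal/mol from the 25.3 kcal/mol at ωB97M-V/def2-TZVP: within that allowance; without the median added the miss is 0.4 kcal/mol; this step is itself among the 63 steps counted.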